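In `C[C@@H:6]1[O:7][C:5](=O)[CH2:2][CH:4]=[C:9]1Br>>C/[CH:6]=[C:9](\Br)[CH:4]=[CH2:2].O=[C:5]=[O:7]` the bonds to break are C2-C5 and C6-O7. As drawn, from left to right, this step is a retro-hetero-Diels-Alder loss of carbon dioxide from a 3,6-dihydro-2-pyranone to a diene. The reactant `C[C@@H:6]1[O:7][C:5](=O)[CH2:2][CH:4]=[C:9]1Br` is one molecule with a six-membered ring that holds one oxygen atom and one carbonyl group. The product side has two molecules: the open-chain diene `[CH2:2]=[CH:4]/[C:9](Br)=[CH:6]/C` and carbon dioxide `O=[C:5]=[O:7]`. C5 is the carbonyl carbon and O7 the ring oxygen; both atoms end up in carbon dioxide, where O7-C5 rises to a double bond. C2 is a ring methylene carbon in the reactant and the terminal methylene carbon of the diene, and C2-C4 rises to a double bond. The ring double bond C4-C9 drops to a single bond, and C9-C6 rises to a double bond. C6 bears the methyl group and is a stereocentre in the reactant; in the diene it is a carbon of a double bond. C9 bears the bromine, and the methyl group and the bromine stand cis across C9-C6 in the diene. A reaction energy here is the product side's energy less the reactant side's, taken between the separate, relaxed molecules of the two sides; throughout this class one molecule becomes two; geometries, harmonic frequencies and energies are all computed at B3LYP-D3(BJ)/def2-SVP in the gas phase. For this step the calculation gives a reaction energy of 1.5 kcal/mol in electronic energy and of -2.3 kcal/mol with zero-point energy: its correction is -3.8 kcal/mol. Every vibration keeps some energy even at absolute zero, its zero-point energy; where one molecule splits, some of its vibrations turn into translation and rotation of the two parts, which takes from the product side's zero-point energy. Class aside, over 8,144 computed steps in which one molecule becomes two, none larger than 24 non-hydrogen atoms, the corrections have their median at -3.8 kcal/mol; -5.0 kcal/mol to -2.4 kcal/mol holds four in five; so a step of no known class is estimated by its electronic reaction energy less 3.8 kcal/mol, with 1.4 kcal/mol as the margin. Set apart as this class, 492 counted steps show a median correction of -3.6 kcal/mol, with -3.9 kcal/mol to -3.3 kcal/mol for four in five; this step's own correction lies inside that range. On a further step of the class the estimate of the reaction energy with zero-point energy is its electronic reaction energy less 3.6 kcal/mol, give or take 0.3 kcal/mol, as far as that range reaches from the median; both margins are on the correction between the two kinds of energy, neither on the level's own error. For this step the coarser estimate, -2.3 kcal/mol, meets the computed value to the tenth. With the class known, 1.5 kcal/mol less 3.6 kcal/mol comes to -2.1 kcal/mol, which leaves 0.2 kcal/mol to the computed -2.3 kcal/mol, inside the class's margin of 0.3 kcal/mol; here the coarser rule comes nearer.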